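`C[C:7]1(C)[C:5](=O)[O:2][C@H:4]1c1cccc(C(F)(F)F)c1`

Take nothing on trust, and begin with the drawing. C7 bears two methyl groups and is bonded to the carbonyl carbon C5. C4 bears one hydrogen and an aryl ring with a trifluoromethyl group at its meta position. O2 links C5 to C4, and C4 is bonded to C7. The lactone ring of the reactant has four atoms. The reaction as drawn is `C[C:7]1(C)[C:5](=O)[O:2][C@H:4]1c1cccc(C(F)(F)F)c1>>C[C:7](C)=[CH:4]c1cccc(C(F)(F)F)c1.O=[C:5]=[O:2]`. As drawn, from left to right, this step is a loss of carbon dioxide from a beta-lactone ([2+2] cycloreversion to an alkene). C7-C5 and C4-O2 break. C7-C4 rises to a double bond, and O2-C5 rises to a double bond.

What might one make of this from the structures alone? The forecaster reasoned that C4-O2 would be the weaker and more polar of the two breaking bonds. Stretching it should place positive character on the benzylic C4, which could spread into the aryl ring. The forecaster expected C4-O2 to lengthen first and furthest. C7-C5 was expected to lag and to break only past the transition state. The forecaster judged that this uneven progress would put the transition state roughly midway along the path. The forecaster judged the height of the barrier from the aryl group at C4 and the two methyl groups at C7. The forecaster expected a single smooth stage with no hidden intermediate.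

Those claims need numbers. What follows is electronic energy at B3LYP-D3(BJ)/def2-SVP in the gas phase wherever nothing else is named, with each barrier counted from the minimum at the reactant end of the path. By bond order is meant the Wiberg bond order in the IAO basis, by charge the IAO charge.

How do C7-C5 and C4-O2 stand on the climb? 27% into the stretch of the path in which the bonds change, the electronic energy at B3LYP-D3(BJ)/def2-SVP in the gas phase stands at 26.2 kcal/mol above the minimum at the reactant end of the path; C7-C5 is 1.54 Å long (bond order 0.87), C4-O2 is 1.95 Å long (0.61).

Where does the transition state lie? The transition state lies at 56% of the stretch of the path in which the bonds change. As for that position, the blind forecast that the transition state would be central holds: judged by how far the bond changes have come, the transition state is central.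

How high is that saddle point? The climb comes out as a 38.3 kcal/mol barrier in electronic energy above the minimum at the reactant end of the path at B3LYP-D3(BJ)/def2-SVP in the gas phase. Beside it stands a 45.0 kcal/mol barrier in electronic energy above the minimum at the reactant end of the path at ωB97M-V/def2-TZVP//B3LYP-D3(BJ)/def2-SVP in the gas phase. The blind forecast of 34.0 kcal/mol for the barrier in electronic energy above the minimum at the reactant end of the path at B3LYP-D3(BJ)/def2-SVP in the gas phase came out 4.3 kcal/mol too low.

Which bond moves first, C4-O2 or C7-C5? C4-O2 reaches half of its change at 40% of the stretch of the path in which the bonds change, and C7-C5 reaches half of its change at 63% of that stretch. The blind forecast that C4-O2 would change before C7-C5 along the path holds: along the path C7-C5 lags behind C4-O2.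

And the shape of the whole path? The forecast that the path would run in one stage holds: the path has a single stage.

What remains of C7-C5 and C4-O2 further along? 97% into the stretch of the path in which the bonds change, the electronic energy at B3LYP-D3(BJ)/def2-SVP in the gas phase stands at 11.5 kcal/mol above the minimum at the reactant end of the path; C7-C5 is 2.23 Å long (bond order 0.09), C4-O2 is 2.42 Å long (0.02). Even so, at 97% of that stretch the path is not yet at its end: the energy there lies 27.3 kcal/mol above the minimum at the product end of the path. The calculation gives a reaction energy of -15.8 kcal/mol in electronic energy between the minima at the two ends of the path at B3LYP-D3(BJ)/def2-SVP in the gas phase.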